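`C/[N:2]=[N+:8](\C)[N-:1]C(=O)C(F)(F)F.C/[CH:6]=[CH:3]/CC#N`

Start with the labels N2, C6, N1 and C3: which bonds have to be made between them in `C/[N:2]=[N+:8](\C)[N-:1]C(=O)C(F)(F)F.C/[CH:6]=[CH:3]/CC#N>>C[N:2]1[N:8](C)[N:1](C(=O)C(F)(F)F)[C@H:3](CC#N)[C@H:6]1C`? As drawn, from left to right, this step is a 1,3-dipolar cycloaddition of an azimine to an alkene.

N2-C6 forms and N1-C3 forms: those are the two new bonds on the product side. And which bonds are gone? None, as drawn: each pair of atoms bonded on the left is still bonded on the right. You do see a change of bond type in two places. N2-N8, drawn double on the left, drops to a single bond, and C6-C3, also drawn double on the left, drops to a single bond.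

What are the two molecules on the left? One is an open chain of three nitrogens, N2, N8 and N1. N2 carries a methyl group. N8, the middle atom, carries a second methyl group and the formal positive charge. N1 carries the formal negative charge and a trifluoroacetyl group, attached through its carbonyl carbon. The other molecule is a nitrile with a carbon-carbon double bond between C6 and C3, drawn trans. C6 holds a methyl group and one hydrogen. C3 holds one hydrogen and a cyanomethyl group, whose methylene carbon links C3 to the cyano group.

And the right side? You have one molecule, a saturated five-membered ring of three nitrogens and two carbons, in the sequence N2, N8, N1, C3, C6. It carries no formal charges. C3 and C6 are stereocentres, each drawn with a defined configuration.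

Electronic energies in the gas phase are used throughout; a reaction energy is the difference between the separate, relaxed molecules of the two sides; only the level of the energy changes: the geometries are those of B3LYP-D3(BJ)/def2-SVP. This step's reaction energy reads -47.4 kcal/mol at M06-2X/def2-TZVP and -49.7 kcal/mol at ωB97M-V/def2-TZVP: a shift of -2.3 kcal/mol. Over 232 counted steps of this class, the shift has a median of -2.1 kcal/mol, eight of ten from -2.6 kcal/mol to -1.2 kcal/mol; this step, one of those counted, lies inside that span. For a further step of this class, the class's rule gives its reaction energy at ωB97M-V/def2-TZVP as the one at M06-2X/def2-TZVP less 2.1 kcal/mol, allowing 0.9 kcal/mol, as far as that span reaches from the median; such a margin covers the move from one level to the other and says nothing of the error left at the second. Applied to this step, the rule turns -47.4 kcal/mol into -49.5 kcal/mol (less 2.1 kcal/mol); at ωB97M-V/def2-TZVP the calculation gives -49.7 kcal/mol; 0.2 kcal/mol apart, inside the margin.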